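`C(CC[N:2](C)Cc1c2c(cccc2)ccc1)C#CC(C)(C)C.CNC(=O)[CH2:7][Cl:5]`

Let us write up the two bonds that concern us, N2-C7 and C7-Cl5, with the whole step beside them: `C(CC[N:2](C)Cc1c2c(cccc2)ccc1)C#CC(C)(C)C.CNC(=O)[CH2:7][Cl:5]>>CNC(=O)[CH2:7][N@@+:2](C)(CCCC#CC(C)(C)C)Cc1cccc2ccccc12.[Cl-:5]`. Across the arrow N2-C7 forms and C7-Cl5 breaks, and no other bond changes. What happens here is an SN2 attack on an alkyl halide by a tertiary amine.

Now the neighbours. In the substrate N2 carries three carbon groups: a methyl group, a naphthylmethyl group and a chain of three methylene units that runs to a triple bond capped by a tert-butyl group. C7 is a methylene carbon with two neighbours of note, Cl5 and the carbonyl carbon of an amide whose nitrogen bears a methyl group. In the product N2 holds four carbon groups and a formal positive charge, and Cl5 stands alone as chloride. The triple bond appears unchanged on both sides of the arrow.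

We have three things to ask of the transition state. How long are the two bonds there? How much bond does each carry? And which partner gives up charge?

Take the lengths. The calculation yields N2-C7 of length 2.06 Å and C7-Cl5 at 2.30 Å at the transition state. Next to these we write C7-Cl5 measuring 1.79 Å in the path's first minimum and N2-C7 measuring 1.51 Å at the end of the path.

For the second question we fix our terms: Wiberg bond orders and charges stem from GFN2-xTB. On the board we now add a bond order of 0.34 for N2-C7 in the transition state and a bond order of 0.51 for C7-Cl5.

Charge next, between the two partners. The substrate has given up charge at the transition state, and the chloroacetamide has taken up charge at the saddle point.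

One question remains: how high is this step? The source of energies and coordinates is OrbMol v2, which is a neural network potential. We count on these terms: counting starts at the complex of the two partners, in gas-phase free energy (low modes treated after Grimme, 298 K, 1 atm), where nothing else is named. In the calculation this step has a 31.3 kcal/mol barrier. The path was followed from a single starting conformer. The potential approximates ωB97M-V with def2-TZVPD.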